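Look at `C[CH:4](CC(O)O)[CH:5](O)[OH:1]` the way the forecaster did, with nothing but the drawing in hand. The forecaster pictured a hydrogen that would hop from oxygen to carbon across a cramped ring of four atoms. You can read the bookkeeping off the structures yourself. H1 sits on O1, O1 sits on C5, and C5 is joined to C4. On the product side you find `[O:1]=[CH:5]O` and `C[CH2:4]CC(O)O`. The bond O1-H1 breaks, C5-C4 breaks, and C4-H1 forms. The reacting atoms O1, H1, C4 and C5 close the ring of four atoms at the transition state.

What did the forecaster make of the cost? It reasoned that the hydrogen would travel over a bent, poorly aligned path. The forecaster argued that the new bond to carbon and the developing carbonyl could not both be well formed in so compressed a ring. It thought that the second hydroxyl group on C5 would help through lone-pair donation, and it thought that this help would not remove the basic handicap. The forecaster therefore expected a costly step.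

And the geometry? The forecaster reasoned that the carbon-carbon bond should be stretched beyond a normal single bond, since cleavage would be needed before the hydrogen could reach C4. It expected the oxygen-hydrogen bond to be lengthened, with the hydrogen still closer to oxygen than to carbon. The forecaster judged the overall reaction to be close to thermoneutral, so it expected a transition state that would sit midway.

Now turn to the optimised structures, bond by bond. Start with the carbon-carbon bond: the calculation has C5-C4 at 1.55 Å at the reactant end of the path, and at the saddle point you find C5-C4 at 2.17 Å at the transition state. The forecast of 2.15 Å for C5-C4 came out 0.02 Å too short, which counts as a hit. Where is the hydrogen? It sets out with O1-H1 at 0.97 Å at the reactant end of the path and reaches O1-H1 at 1.23 Å at the transition state. On this second distance, the forecast of 1.25 Å for O1-H1 came out 0.02 Å too long, which counts as a hit. The partner it is heading for appears as C4-H1 at 1.49 Å. What moves in the imaginary mode? The saddle point carries a single imaginary frequency of 2257i cm-1; C4-H1 makes up 57% of the stretching of the three forming and breaking bonds in the imaginary mode, and O1-H1 makes up 43% of the stretching of the three forming and breaking bonds in the imaginary mode.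

How high is the climb? A word on conventions: the level is ωB97M-V/def2-TZVP//B3LYP-D3(BJ)/def2-SVP in the gas phase and the energies are given in electronic energy, unless something else is named; a barrier is counted from the minimum at the reactant end of the path. Two other functionals come into view before the reference value. One of them yields a barrier in electronic energy above the minimum at the reactant end of the path at B3LYP-D3(BJ)/def2-SVP in the gas phase that comes to 70.9 kcal/mol. Another yields a barrier in electronic energy above the minimum at the reactant end of the path at M06-2X/def2-TZVP//B3LYP-D3(BJ)/def2-SVP in the gas phase that comes to 76.5 kcal/mol. The reference calculation arrives at a barrier in electronic energy above the minimum at the reactant end of the path at ωB97M-V/def2-TZVP//B3LYP-D3(BJ)/def2-SVP in the gas phase that comes to 75.9 kcal/mol. As to that height, the blind forecast of 72.0 kcal/mol for the barrier in electronic energy above the minimum at the reactant end of the path at ωB97M-V/def2-TZVP//B3LYP-D3(BJ)/def2-SVP in the gas phase came out 3.9 kcal/mol too low. Across the whole step you get a -10.3 kcal/mol reaction energy in electronic energy between the minima at the two ends of the path at ωB97M-V/def2-TZVP//B3LYP-D3(BJ)/def2-SVP in the gas phase.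

How far have the bonds come at the top? You need one more convention: charges are IAO charges and bond orders are Wiberg bond orders in the IAO basis, at B3LYP-D3(BJ)/def2-SVP. Bond by bond, C5-C4 stands at 64% of its change in bond order at the transition state, and O1-H1 stands at 59% of its change in bond order. For the new bond, C4-H1 stands at 30% of its change in bond order. On average the three forming and breaking bonds stand at 51% of their change in bond order. On the place of the saddle point along the path, the blind forecast that the transition state would be central holds: this is a central transition state.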